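The step is drawn as `O=[N+]([O-])c1ccc([C:6]2=[CH:9][C@H:5]3[O:8][C:1](=O)[C@:7]2(Cl)[CH:2]=[CH:3]3)cc1>>O=[C:1]=[O:8].O=[N+]([O-])c1ccc(-[c:6]2[c:7](Cl)[cH:2][cH:3][cH:5][cH:9]2)cc1`. C7 carries the chlorine atom and is joined to the carbonyl carbon C1. Next to it, C6 carries the nitrophenyl group and is double bonded to C9. At the other bridgehead, C5 carries a hydrogen and the ring oxygen O8, and it is flanked by C9 and C3. C3 is double bonded to C2, and C2 closes back to C7.

What has to go? Two bonds must break: C7-C1 and C5-O8. These are the two bonds that tie the ester bridge to the ring. C1 and O8 leave with the carbonyl oxygen as `O=[C:1]=[O:8]`, and O8-C1 rises to a double bond. The ring left behind belongs to `O=[N+]([O-])c1ccc(-c2ccccc2Cl)cc1`, with the chlorine atom and the nitrophenyl group still on neighbouring carbons. The step drawn here, read from left to right, is a retro-Diels-Alder loss of carbon dioxide from the bicyclic adduct of a 2-pyrone and an alkyne.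

How high is the saddle point on this way, and does it remain one number when the kind of energy, the level or the medium is changed? In what comes, energies are given in electronic energy at ωB97M-V/def2-TZVP//B3LYP-D3(BJ)/def2-SVP in the gas phase, unless something else is named, and a barrier is counted from the reactant at its lowest located minimum. In the calculation, the step has a barrier in electronic energy above the reactant at its lowest located minimum at ωB97M-V/def2-TZVP//B3LYP-D3(BJ)/def2-SVP in the gas phase that comes to 17.7 kcal/mol.

What happens when the vibrations enter? The computed step has a barrier in electronic energy with zero-point energy above the reactant at its lowest located minimum at ωB97M-V/def2-TZVP//B3LYP-D3(BJ)/def2-SVP in the gas phase that comes to 16.1 kcal/mol. The next kind of energy gives it a barrier in enthalpy above the reactant at its lowest located minimum at ωB97M-V/def2-TZVP//B3LYP-D3(BJ)/def2-SVP in the gas phase that comes to 16.3 kcal/mol.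

And the free energy? The free energy of activation is the difference in Gibbs free energy between the saddle point and the reactant, the quantity that enters the rate constant of transition-state theory. On that scale the calculation places a barrier in free energy (harmonic, 1 atm) above the reactant at its lowest located minimum at ωB97M-V/def2-TZVP//B3LYP-D3(BJ)/def2-SVP in the gas phase that comes to 16.0 kcal/mol.

Does the treatment of the low modes move this? With that treatment changed, the step has a barrier in free energy (low modes after Grimme, 1 atm) above the reactant at its lowest located minimum at ωB97M-V/def2-TZVP//B3LYP-D3(BJ)/def2-SVP in the gas phase that comes to 16.0 kcal/mol. And the standard state? Here the step has a barrier in free energy (harmonic, 1 M) above the reactant at its lowest located minimum at ωB97M-V/def2-TZVP//B3LYP-D3(BJ)/def2-SVP in the gas phase that comes to 16.0 kcal/mol, and the remaining combination gives a barrier in free energy (low modes after Grimme, 1 M) above the reactant at its lowest located minimum at ωB97M-V/def2-TZVP//B3LYP-D3(BJ)/def2-SVP in the gas phase that comes to 16.0 kcal/mol.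

How does the height respond when the same geometries are taken to other levels? The barrier in electronic energy above the reactant at its lowest located minimum in the gas phase, always with the saddle point and the minima on both sides as optimised at B3LYP-D3(BJ)/def2-SVP, comes to 13.0 kcal/mol at B3LYP-D3(BJ)/def2-SVP, 11.5 kcal/mol at B3LYP-D3(BJ)/def2-TZVP, 17.9 kcal/mol at M06-2X/def2-TZVP, 16.4 kcal/mol at ωB97X-D/6-311+G(d,p) and 17.7 kcal/mol at ωB97M-V/def2-TZVP. Each of these can also be set beside the level on which the geometries were optimised. Set against B3LYP-D3(BJ)/def2-SVP, B3LYP-D3(BJ)/def2-TZVP//B3LYP-D3(BJ)/def2-SVP lowers the barrier, counted from the reactant at its lowest located minimum, by 1.5 kcal/mol, both in electronic energy in the gas phase. A different functional comes next: set against B3LYP-D3(BJ)/def2-SVP, M06-2X/def2-TZVP//B3LYP-D3(BJ)/def2-SVP raises the barrier, counted from the reactant at its lowest located minimum, by 4.9 kcal/mol, both in electronic energy in the gas phase. The last comparison also changes the basis set: set against B3LYP-D3(BJ)/def2-SVP, ωB97X-D/6-311+G(d,p)//B3LYP-D3(BJ)/def2-SVP raises the barrier, counted from the reactant at its lowest located minimum, by 3.4 kcal/mol, both in electronic energy in the gas phase.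

Does a surrounding continuum alter the height? Going from the gas phase to a conductor-like polarizable continuum model of acetonitrile at B3LYP-D3(BJ)/def2-SVP, in electronic energy, moves the barrier, counted from the reactant at its lowest located minimum, by 0.3 kcal/mol, which counts as about the same, and going from the gas phase to the SMD (solvation model based on density) continuum model of acetonitrile at B3LYP-D3(BJ)/def2-SVP, in electronic energy, moves the barrier, counted from the reactant at its lowest located minimum, by 0.2 kcal/mol, which counts as about the same. The second medium gives this account: going from the gas phase to a conductor-like polarizable continuum model of toluene at B3LYP-D3(BJ)/def2-SVP, in electronic energy, moves the barrier, counted from the reactant at its lowest located minimum, by 0.1 kcal/mol, which counts as about the same, and going from the gas phase to the SMD (solvation model based on density) continuum model of toluene at B3LYP-D3(BJ)/def2-SVP, in electronic energy, moves the barrier, counted from the reactant at its lowest located minimum, by 0.1 kcal/mol, which counts as about the same.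

Where does the step lead? The path shows a reaction energy of -57.2 kcal/mol in electronic energy between the minima at the two ends of the path at B3LYP-D3(BJ)/def2-SVP in the gas phase. The step has a reaction energy of -51.5 kcal/mol in electronic energy between the minima at the two ends of the path at ωB97M-V/def2-TZVP//B3LYP-D3(BJ)/def2-SVP in the gas phase.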